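How high is the barrier when an amide builds a ring onto an alkyne held by gold? We turn to the drawing.

`[Au+:4]<-1(<-[P:5](C(C)(C)C)(C(C)(C)C)c2c(-c3ccccc3)cccc2)<-[CH:6]#[C:1]1CN[C:2](=[O:3])Cc1n(C)c(C(=O)c2ccc(C3CC3)cc2)c(c1)SC>>[Au:4](<-[P:5](C(C)(C)C)(C(C)(C)C)c1c(-c2ccccc2)cccc1)/[CH:6]=[C:1]1/[O:3][C:2](Cc2n(C)c(C(c3ccc(C4CC4)cc3)=O)c(SC)c2)=[NH+]C1`

The step is the attack of an amide oxygen on an alkyne bound to gold. We begin on the metal: Au4 holds C6 and C1, the two alkyne carbons, and C6 carries one hydrogen. The neural network potential OrbMol v2 gave energies and structures. At the start Au4 holds a biphenylyl di-tert-butylphosphine. From C1 a methylene carbon leads to the amide nitrogen, and C2, the amide carbon, bears O3 and a second methylene that ends on a pyrrole ring. That pyrrole carries a methyl on nitrogen, a methylthio group and a ketone whose benzene ring holds a cyclopropyl group. The complex carries one positive charge in all, with no counterion. By the drawing, C1-O3 forms, and Au4-C1 breaks. The new ring has five members: O3, C2, the nitrogen, the methylene carbon and C1.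

The drawing leaves questions open. How far apart are C1 and O3 at the top of the climb? Has gold already left C1 by then? Does it tighten its hold on C6? How far have the alkyne and the carbonyl moved along?

We take the forming bond first. C1-O3 is 1.98 Å at the saddle and 1.49 Å after the step. Au4-C1 comes to 2.95 Å in the transition structure, against 2.34 Å before the step and 3.08 Å after the step. Then we look at the other alkyne carbon. Au4-C6 measures 2.11 Å in the transition state, against 2.22 Å before the step and 2.06 Å after the step. C6-C1 runs from 1.22 Å before the step to 1.26 Å at the transition state and to 1.31 Å after the step. At the saddle point O3-C2 reads 1.24 Å; it is 1.21 Å before the step and 1.29 Å after the step. The angle P5-Au4-C6 is 167° in the transition state and 165° after the step.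

OrbMol v2 was fitted to ωB97M-V/def2-TZVPD; a small network taught at that level on similar steps corrected its electronic energies. Now we turn to the energies. The zero is the starting minimum, in gas-phase electronic energy. The step asks for a climb of 11.2 kcal/mol to the saddle point. The path started from one starting conformer. The second minimum sits 3.5 kcal/mol above the first. That leaves a barrier of 7.7 kcal/mol for the way back.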